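In `Clc1ccc([N:7]=[N+:5]=[N-:8])cc1.C/[CH:9]=[CH:3]\CC#N>>C[C@H:9]1[N:8]=[N:5][N:7](c2ccc(Cl)cc2)[C@H:3]1CC#N` two bonds have to form, N7-C3 and N8-C9. On the alkene side C3-C9 drops to a single bond, and on the azide side N7-N5 drops to a single bond. The drawn product shows where each atom ends up: N7 keeps the chlorophenyl group and is bonded to C3, which carries the cyanomethyl group, while N8 is bonded to C9, which carries the methyl group. N5 stays between the two outer nitrogens, and N7, N5, N8, C9 and C3 make up the ring of the product. As drawn, from left to right, this step is a 1,3-dipolar cycloaddition of an azide to an alkene.

What stays open is a number. How high is the barrier of this step, from which point is it counted, and what happens to it when the energy of the same structures is taken at other levels?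

The height comes first, and it needs a convention before any energy can be named. Here, unless the sentence names something else, read every energy as electronic energy at ωB97M-V/def2-TZVP on geometries from B3LYP-D3(BJ)/def2-SVP in the gas phase and every barrier as measured from the separated molecules. On that footing, the saddle point that joins these two molecules has a barrier of 19.1 kcal/mol above the separated molecules, in electronic energy at ωB97M-V/def2-TZVP//B3LYP-D3(BJ)/def2-SVP in the gas phase.

From which point is that climb counted? A pair of molecules offers two candidates. The separated molecules were the zero of the figure just given. With the complex as the zero, the same saddle point shows a barrier of 24.2 kcal/mol above the complex of the two partners, in electronic energy at ωB97M-V/def2-TZVP//B3LYP-D3(BJ)/def2-SVP in the gas phase.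

How far apart do the two zeros lie on the level of the geometries themselves? Counted from the complex of the two partners the barrier in electronic energy at B3LYP-D3(BJ)/def2-SVP in the gas phase is 7.0 kcal/mol higher than counted from the separated molecules. One caution: in a basis of this size each partner borrows the other's basis functions once the two are close, which lowers the complex and the transition state by a few kcal/mol against the separated molecules (basis-set superposition).

What do other levels make of the same structures? Here the geometries stay fixed, and only the method that assigns their energies changes. One set of structures, the saddle point and the minima on both sides as optimised at B3LYP-D3(BJ)/def2-SVP, gives a barrier in electronic energy above the separated molecules in the gas phase of 12.2 kcal/mol at B3LYP-D3(BJ)/def2-SVP, 12.6 kcal/mol at PBE0-D3(BJ)/def2-SVP, 18.0 kcal/mol at ωB97X-D/6-311+G(d,p), 16.8 kcal/mol at ωB97X-D/def2-SVP and 19.1 kcal/mol at ωB97M-V/def2-TZVP.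

Each alternative can now be compared in turn with the level that produced the geometries. Set against B3LYP-D3(BJ)/def2-SVP, PBE0-D3(BJ)/def2-SVP//B3LYP-D3(BJ)/def2-SVP moves the barrier, counted from the separated molecules, by 0.4 kcal/mol: the two values count as about the same; both barriers are in electronic energy in the gas phase. On the same footing, set against B3LYP-D3(BJ)/def2-SVP, ωB97X-D/def2-SVP//B3LYP-D3(BJ)/def2-SVP raises the barrier, counted from the separated molecules, by 4.6 kcal/mol; both barriers are in electronic energy in the gas phase. And on the same structures once more, set against B3LYP-D3(BJ)/def2-SVP, ωB97X-D/6-311+G(d,p)//B3LYP-D3(BJ)/def2-SVP raises the barrier, counted from the separated molecules, by 5.8 kcal/mol; both barriers are in electronic energy in the gas phase.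

Where does the path end? Its far minimum is the ring of five atoms drawn above.

The step comes with a reaction energy that comes to -25.8 kcal/mol between the minima at the two ends of the path, in electronic energy at ωB97M-V/def2-TZVP//B3LYP-D3(BJ)/def2-SVP in the gas phase. The same two ends show a reaction energy that comes to -21.1 kcal/mol between the minima at the two ends of the path, in electronic energy at B3LYP-D3(BJ)/def2-SVP in the gas phase.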